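The cyclopentyl member is drawn as `C[C:4]1=[C:7](C2CCCC2)[CH2:6][C:3](=[O:2])[CH2:8]1>>C[C:4]([C:7](C1CCCC1)=[CH2:6])=[CH2:8].[C-:3]#[O+:2]`, and the trifluoromethyl member as `C[C:4]1=[C:7](C(F)(F)F)[CH2:6][C:3](=[O:2])[CH2:8]1>>C[C:4]([C:7](C(F)(F)F)=[CH2:6])=[CH2:8].[C-:3]#[O+:2]`. Read from left to right, both reactions drawn here are of one class: each is a cheletropic loss of carbon monoxide from a cyclic ketone to a diene.

The single change between the two structures is the group on C7: a cyclopentyl ring in the cyclopentyl member, a trifluoromethyl group in the trifluoromethyl member. All else is common to both. Each reactant is a five-membered ring ketone whose ring runs C3, C6, C7, C4, C8, with the carbonyl carbon C3 bonded to O2 and flanked by the methylene carbons C6 and C8. A double bond joins C4 and C7, the two ring atoms not bonded to C3, and C4 carries a methyl group. In both reactions two bonds break, C6-C3 and C8-C3, and no new pair of atoms is joined. C6-C7 rises to a double bond, C4-C8 rises to a double bond, C3-O2 rises to a triple bond, and C7-C4 drops to a single bond. C3 and O2 leave the ring as one unit. The changed group stands on C7, an atom that keeps all its neighbours; C7 is bonded to C6, an atom of a breaking bond, and lies two bonds from C3. The products of each reaction are carbon monoxide and an open-chain diene with methylene ends at C6 and C8.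

Electronic energy and the level B3LYP-D3(BJ)/def2-SVP apply to every barrier here; gaps of 1.0 kcal/mol or less are left uncalled; the zero of both barriers is the reactant at its lowest located minimum; one set of geometries, from the gas phase, serves both media. In the gas phase the barrier is 56.4 kcal/mol for the cyclopentyl member and 55.1 kcal/mol for the trifluoromethyl member; the trifluoromethyl member's is the lower by 1.3 kcal/mol. In a conductor-like polarizable continuum model of acetonitrile one finds a barrier of 58.6 kcal/mol for the cyclopentyl member and of 57.6 kcal/mol for the trifluoromethyl member: the two lie 1.0 kcal/mol apart, too close to call. The barriers move by +2.2 kcal/mol for the cyclopentyl member and by +2.5 kcal/mol for the trifluoromethyl member between the gas phase and the conductor-like model of acetonitrile; the gap between the two, counted as the trifluoromethyl member's barrier less the cyclopentyl member's, changes from -1.3 kcal/mol to -1.0 kcal/mol, by 0.3 kcal/mol. Taking the counted pairs of the class together, 320 pairs of 264 reactions, the sizes of the moves have these medians: 2.0 kcal/mol for a barrier, 0.3 kcal/mol for a gap; for eight of ten gaps the move is 0.6 kcal/mol or less; among the 131 pairs with a called gap in the gas phase the order is the same in the conductor-like model of acetonitrile for 116, the other way round for none and too close to call for 15; this pair is one of those counted. For a further pair of this class, carry the gap over from the gas phase to the conductor-like model of acetonitrile unchanged and allow 0.6 kcal/mol, which covers eight cases of ten; the barriers themselves move at least twice as far: 2.0 kcal/mol in the median against 0.3 kcal/mol; none of these numbers says how accurate the continuum model is. The gap of this pair moves by 0.3 kcal/mol, which lies within the 0.6 kcal/mol that covers eight cases of ten; the pair's order, called in the gas phase, comes too close to call in the conductor-like model of acetonitrile.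

How often such an estimate holds was counted on some computed cases of the class; for further cases it may hold less often.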